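`CC1C[C:9]12[O:3][CH:5]2[CH2:7]N`

Student: How high is the barrier for moving the aminomethyl group in this spiro epoxide, and what does the transition state look like?

Tutor: Let me begin with what somebody said who saw only the structures. The forecaster thought at once of an epoxide giving up its carbon-carbon bond to leave a divalent carbon. The forecaster reasoned that such a product would be a high-energy species even with the help of the neighbouring oxygen. From that it expected a strongly uphill step, and it expected a late transition state. The forecaster judged the aminomethyl group to be a poorer migrating group than a hydrogen, and it thought that the fully substituted ring carbon would accept the group reluctantly. The forecaster argued that the amino nitrogen could give only weak help to the migrating carbon. Both points should, in the forecaster's view, push the barrier up to the range it thought usual for fragmentations to carbenes. For the geometry it expected C9-C5 to be essentially broken at the transition state, and it expected C9-C7 to be largely formed there.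

Now the structures themselves. The reactant is `CC1C[C:9]12[O:3][CH:5]2[CH2:7]N`. C9 is the spiro atom, shared by a cyclopropane ring and by the epoxide ring of C9, O3 and C5. C5 bears a hydrogen and C7, and C7 bears the amino group. The product is `[H]/[C-:5]=[O+:3]/[C:9]1([CH2:7]N)CC1C`. Set side by side, the two drawings show three changes: C9-C7 forms, C9-C5 breaks, and C5-C7 breaks. In the product C5 keeps only its hydrogen and O3. The reacting atoms C9, C5 and C7 make a ring of three atoms at the saddle point.

What are the distances in that ring? The calculation gives C9-C7 at 2.19 Å and C9-C5 at 1.59 Å and C5-C7 at 2.43 Å at the transition state. To ask how far each bond has changed we need a definition: by bond order is meant the Wiberg bond order in the IAO basis, by charge the IAO charge, at B3LYP-D3(BJ)/def2-SVP on the data set's geometries. On the bond between C5 and the migrating carbon, the calculation says that C5-C7 stands at 73% of its change in bond order at the transition state. On the other two bonds: C9-C7 stands at 30% of its change in bond order, and C9-C5 stands at 24% of its change in bond order. For the three as a group, on average the three forming and breaking bonds stand at 42% of their change in bond order. The bond from C5 to oxygen shows a C5-O3 bond order of 0.98.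

Then the energies, and a convention for them: barriers are counted from the reactant as the data set optimised it on its own; unless something else is named they are given in electronic energy, in the gas phase, at B3LYP-D3/TZVP. The RGD1 data set reports no path followed from this saddle point at a DFT level; it assigned the saddle point to this reaction with a trained classifier; the energies, at B3LYP-D3/TZVP, are the set's own, and the bond orders and charges are ours, at B3LYP-D3(BJ)/def2-SVP on the set's geometries. For the forward step the calculation gives a barrier of 105.2 kcal/mol in electronic energy at B3LYP-D3/TZVP in the gas phase (above the reactant as the data set optimised it on its own). Between the two sides it gives a 36.1 kcal/mol reaction energy in electronic energy at B3LYP-D3/TZVP in the gas phase (between the molecules of the two sides, each as the data set optimised it on its own). For the way back it gives a reverse barrier of 69.1 kcal/mol in electronic energy at B3LYP-D3/TZVP in the gas phase (above the product as the data set optimised it on its own).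

That leaves the verdicts, item by item. On the barrier: the blind forecast of 55.0 kcal/mol for the barrier in electronic energy at B3LYP-D3/TZVP in the gas phase (above the reactant as the data set optimised it on its own) lies 50.2 kcal/mol under the calculated value. On the character of the saddle point: the blind forecast that the transition state would be late does not hold: this is a central transition state. On the forming bond: the blind forecast of 1.95 Å for C9-C7 at the transition state is 0.24 Å shorter than the calculated value. On the epoxide carbon-carbon bond: the forecast of 2.25 Å for C9-C5 is 0.66 Å longer than the calculated value.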